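The forecaster judged the carbon end of the dipole to be open, with no substituent on it, and mistook it for the nucleophilic end, which in a nitrone is the oxygen.

The step as drawn is `COC(=O)C[N+:1](=[CH2:9])[O-:6].Fc1c(F)c(F)c([C:2]#[CH:3])c(F)c1F>>COC(=O)C[N:1]1[CH2:9][CH:3]=[C:2](c2c(F)c(F)c(F)c(F)c2F)[O:6]1`. As drawn, from left to right, this step is a 1,3-dipolar cycloaddition of a nitrone to an alkyne. Partner A is `[CH2:9]=[N+:1]([O-:6])CC(=O)OC`, which bears N1, O6 and C9, and partner B is `[CH:3]#[C:2]c1c(F)c(F)c(F)c(F)c1F`, which bears C2 and C3.

Which bonds must change? C9-C3 and O6-C2 are the two bonds that form, closing a ring of five atoms: N1, C9, C3, C2 and O6. C9-N1 drops to a single bond, and C3-C2 goes from a triple bond to a double bond. The formal charges on N1 and O6 are gone from the drawn product. C2 keeps the pentafluorophenyl ring, C3 keeps its hydrogen, and the ester chain stays on N1.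

Which atoms should pair up? The forecaster reasoned that the pentafluorophenyl ring would pull electron density out of the triple bond and make it a good acceptor. It expected the terminal carbon C3 to be the exposed and electron-poor end. It reasoned that C9 would bond there and that O6 would then close onto C2.

How would the two forming bonds compare at the saddle point? The forecaster expected the carbon-carbon bond to run ahead of the carbon-oxygen bond, since the dipole would give and the alkyne would take. It pictured C9-C3 as the shorter of the two distances.

How hard would the climb be? The forecaster argued that an activated alkyne should react easily and that the bare carbon of the dipole should add no penalty.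

What would the saddle point look like? The forecaster reasoned that a strongly exothermic step should have an early saddle point, with both forming bonds still long.

The calculation takes these questions one at a time. The path runs in one stage, and the saddle point has a single imaginary frequency of 397i cm-1. There the reacting atoms form a ring of five atoms.

How long are the forming bonds? The carbon-carbon contact comes out as C9-C3 at 2.11 Å at the transition state. The forecast of 2.20 Å for C9-C3 turned out 0.09 Å too long, which counts as a hit. The carbon-oxygen contact in the same optimised structure is O6-C2 at 2.29 Å. The forecast of 2.45 Å for O6-C2 turned out 0.16 Å too long. For comparison, the finished ring has C9-C3 at 1.51 Å at the product end of the path and O6-C2 at 1.38 Å.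

What does the climb cost? The setting, unless another is named: electronic energy, ωB97M-V/def2-TZVP//B3LYP-D3(BJ)/def2-SVP, the gas phase, with a barrier measured from the separated molecules. The overall step comes with a -53.8 kcal/mol reaction energy at ωB97M-V/def2-TZVP//B3LYP-D3(BJ)/def2-SVP in the gas phase, in electronic energy, between the separate, relaxed molecules of the two sides. For the saddle point the calculation gives a barrier of 8.5 kcal/mol at ωB97M-V/def2-TZVP//B3LYP-D3(BJ)/def2-SVP in the gas phase, in electronic energy, above the separated molecules. The blind forecast of 13.0 kcal/mol for the barrier in electronic energy above the separated molecules at ωB97M-V/def2-TZVP//B3LYP-D3(BJ)/def2-SVP in the gas phase turned out 4.5 kcal/mol too high.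

What do the partners pay to reach that shape? The electronic distortion energy of partner B at B3LYP-D3(BJ)/def2-SVP in the gas phase, 8.3 kcal/mol, is smaller than that of partner A, 12.5 kcal/mol. Once distorted, they meet with an electronic interaction energy of -18.9 kcal/mol between the two distorted partners at the transition state at B3LYP-D3(BJ)/def2-SVP in the gas phase.

Which pair of frontier orbitals stands closest? The gap from the HOMO of partner A to the LUMO of partner B at B3LYP-D3(BJ)/def2-SVP, 4.2 eV, is smaller than the gap from the HOMO of partner B to the LUMO of partner A at B3LYP-D3(BJ)/def2-SVP, 6.5 eV.

The bond orders are of Wiberg's kind, in the IAO basis and the charges are IAO charges, at B3LYP-D3(BJ)/def2-SVP. How much charge crosses between the partners at the saddle point? Partner A has given up 0.07 e of charge at the transition state, and partner B has taken up 0.07 e of charge at the transition state.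

How far have the forming bonds come at the saddle point? The optimised structure shows a bond order of 0.38 for C9-C3 at the transition state and a bond order of 0.22 for O6-C2. The other bonds on the path stand at a bond order of 1.37 for C9-N1, a bond order of 2.46 for C3-C2 and a bond order of 1.27 for N1-O6. C9-C3 makes up 76% of the stretching of the two forming bonds in the imaginary mode, and O6-C2 makes up 24% of the stretching of the two forming bonds in the imaginary mode. C9-C3 stands at 38% of its change in bond order at the transition state, and O6-C2 stands at 22% of its change in bond order. The two forming bonds have made 30% of their change in bond order on average. The blind forecast that the transition state would be early holds: this is an early transition state.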